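`c1(cc2c([C@@H]3Oc4c([c:9]c(c5c4C=CC(C)(O5)C)OC[CH:3]=[CH2:4])[C@@H]3CO2)cc1)OC`

How high is the barrier when C9 closes onto the allyl group, and how long is the new bond at the saddle point?

Begin with the drawing: `c1(cc2c([C@@H]3Oc4c([c:9]c(c5c4C=CC(C)(O5)C)OC[CH:3]=[CH2:4])[C@@H]3CO2)cc1)OC>>CC1(Oc2c3OC[CH:3][CH2:4][c:9]3c3c(O[C@H]4c5c(OC[C@@H]34)cc(cc5)OC)c2C=C1)C`. C9 is a carbon of the aromatic ring and bears the unpaired electron. The aromatic carbon next to it carries the ether oxygen of the allyl group. That oxygen is joined to a methylene group, which is joined to C3. C3 is double-bonded to C4, the terminal methylene carbon. C4-C9 forms, and C4-C3 turns into a single bond, which puts the radical on C3.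

In kind, the step is a closure of a six-membered ring by an aryl radical onto an allyl group.

From the structures one would expect an aryl radical to add to an alkene with a small intrinsic barrier. The forecaster reasoned that a strong carbon-carbon sigma bond replaces a pi bond, so the transition state should be early with the forming bond long. It expected the ring constraint to tighten that bond somewhat. The forecaster argued that the short tether through the ether oxygen would make it hard for the radical orbital to reach C4. It expected that difficulty to add to the barrier, and it expected freezing the rotations of the allyl chain to add a further penalty in free energy.

Now the transition state. The calculation gives C4-C9 of length 2.32 Å in the transition state, with C4-C3 at 1.35 Å at the transition state. The guess of 2.31 Å for C4-C9 lay 0.01 Å too short. For comparison, the reactant has C4-C3 at 1.32 Å at the path's start. The product has a C4-C9 distance of 1.51 Å at the product end, with C4-C3 measuring 1.48 Å at the end of the path.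

Next comes the height of the step. Here values are gas-phase free energy (298 K and 1 atm, Grimme's treatment of low modes), measured from the minimum at the start of the path. The source of energies and structures is the neural network potential OrbMol v2. The computed step has a 7.5 kcal/mol barrier. The blind forecast of 8.0 kcal/mol for the barrier lay 0.5 kcal/mol too high. For the step as a whole, the calculation yields a -36.1 kcal/mol reaction energy, from one end of the path to the other. The path was followed from a single starting conformer. The potential approximates ωB97M-V in def2-TZVPD.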